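Look at the two reactants as drawn, `COc1cccc([C:8](=[O:5])[CH:3]=[C:4]=[O:9])c1` and `[O:9]=[C:4]=[CH:3][C:8](=[O:5])c1ccc(Br)cc1`, and at their common partner `[CH:6]#[C:2]C`. What sits on the reacting atoms? Walk along the chain: from O5 you come to C8, then to C3, then to C4, which also carries O9. The partner offers C6, which bears a hydrogen, and C2, which bears the methyl group. Two bonds must form, O5-C6 and C4-C2. The product has a six-membered ring with one oxygen in it.

Where is the one change? It is the aryl group on C8. One member has 3-methoxyphenyl there and the other has 4-bromophenyl. C8 forms no new bond itself, but it stands next to O5, which does.

What would you forecast from the structures alone? The forecaster reasoned that the chain would be the electron-poor partner. It reasoned that draining electron density from C8 and O5 should bring the barrier down a little. The 4-bromophenyl ring was thought to be a mild net withdrawer. The forecaster reasoned that a meta methoxy group could not donate to the carbon bearing the chain. The 3-methoxyphenyl ring should then behave almost like a plain phenyl, perhaps a hair withdrawing. The forecaster expected the two barriers to be about the same, with a very small gap and the 4-bromophenyl barrier marginally lower.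

The level is ωB97M-V/def2-TZVP//B3LYP-D3(BJ)/def2-SVP in the gas phase and the energies are given in electronic energy, unless something else is named; a barrier is counted from the separated molecules. Now the two barriers themselves: the blind forecast that the two barriers would come out about the same does not hold: the barrier in electronic energy above the separated molecules at ωB97M-V/def2-TZVP//B3LYP-D3(BJ)/def2-SVP in the gas phase for the 3-methoxyphenyl member, 25.8 kcal/mol, is higher than that for the 4-bromophenyl member, 24.5 kcal/mol. The blind forecast of 0.5 kcal/mol for the gap between the two barriers in electronic energy above the separated molecules at ωB97M-V/def2-TZVP//B3LYP-D3(BJ)/def2-SVP in the gas phase came out 0.8 kcal/mol too small. Going from the 4-bromophenyl ring to the 3-methoxyphenyl ring on C8, the barrier in electronic energy above the separated molecules at ωB97M-V/def2-TZVP//B3LYP-D3(BJ)/def2-SVP in the gas phase of the 3-methoxyphenyl member lies 1.3 kcal/mol above that of the 4-bromophenyl member.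

So what do you find at the two transition states? Bond orders are Wiberg bond orders in the IAO basis, at B3LYP-D3(BJ)/def2-SVP. The transition state is early in both members. How far has each new bond come? With a change on C8, you ask about O5-C6, the new bond at the neighbouring atom, and then about C4-C2, the new bond at the other end of the chain. The two members are about the same in the mean share of their change in bond order that the two forming bonds have made, the share of its change in bond order that O5-C6 has made, the share of its change in bond order that C4-C2 has made and the synchronicity, all at the transition state.

Where does the step end? Both members arrive at their ring products, `COc1cccc(-c2cc(=O)c(C)co2)c1` and `Cc1coc(-c2ccc(Br)cc2)cc1=O`, and the reaction energy in electronic energy between the separate, relaxed molecules of the two sides at ωB97M-V/def2-TZVP//B3LYP-D3(BJ)/def2-SVP in the gas phase for the 4-bromophenyl member, -55.4 kcal/mol, and that for the 3-methoxyphenyl member, -55.0 kcal/mol, are about the same.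

And from the energies of the geometry optimisation itself, the barrier in electronic energy above the separated molecules at B3LYP-D3(BJ)/def2-SVP in the gas phase for the 3-methoxyphenyl member, 17.5 kcal/mol, is higher than that for the 4-bromophenyl member, 16.3 kcal/mol.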